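How do I read `N#CC[C:5]1(CC#N)[CH:3]=[CH:6][CH:1]=[CH:9][CH2:2][S:10]1(=O)=O>>N#CC[C:5](CC#N)=[CH:3]/[CH:6]=[CH:1]\[CH:9]=[CH2:2].O=[S:10]=O`: which bonds have to be made and which have to be broken?

The two bonds to break are C5-S10 and C2-S10, the two that hold S10 in the ring. As drawn, from left to right, this step is a cheletropic loss of sulfur dioxide from a 2,7-dihydrothiepine 1,1-dioxide to a hexa-1,3,5-triene whose middle double bond is cis along the chain.

The reactant, `N#CC[C:5]1(CC#N)[CH:3]=[CH:6][CH:1]=[CH:9][CH2:2][S:10]1(=O)=O`, is a seven-membered ring of S10, C5, C3, C6, C1, C9 and C2. S10 carries two oxygens, each doubly bonded, and is joined to C5 on one side and to C2 on the other. C5 bears two cyanomethyl groups besides S10 and C3, and it has no hydrogen. C2 is a methylene carbon bonded to S10 and C9. Between C5 and C2 lie the ring carbons C3, C6, C1 and C9, each with one hydrogen, drawn as two double bonds, C3-C6 and C1-C9, linked through the single bond C6-C1.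

The bonds made are carbon-carbon double bonds within this skeleton: C5-C3 rises to a double bond, C6-C1 rises to a double bond and C9-C2 rises to a double bond, while C3-C6 drops to a single bond and C1-C9 drops to a single bond. The open-chain product, `[CH2:2]=[CH:9]/[CH:1]=[CH:6]\[CH:3]=[C:5](CC#N)CC#N`, has C5 as a chain end bearing the two cyanomethyl groups and C2 as a methylene end. S10 and its two oxygens make up the other product, sulfur dioxide, `O=S=O`.

The two barriers told here count from the reactant at its lowest located minimum; in this class one molecule passes through the saddle point; all at B3LYP-D3(BJ)/def2-SVP, geometries and harmonic frequencies too, as an ideal gas at 298.15 K and 1 atm. A Gibbs free energy of activation adds to the electronic barrier the changes in zero-point energy, thermal enthalpy and, times minus the temperature, entropy. This step's barrier goes from 19.4 kcal/mol in electronic energy to 15.5 kcal/mol in free energy: by -3.9 kcal/mol. A lone molecule gives up neither its translation nor much of its rotation on the way up, so the entropy term stays small: -2.0 kcal/mol. 109 steps counted for the class: a median correction of -4.0 kcal/mol, four in five between -4.7 kcal/mol and -3.1 kcal/mol; this step's correction lies inside that range. With only the electronic barrier of a further step in hand: take off 4.0 kcal/mol, keep 0.9 kcal/mol as margin; at least four of five counted steps lay inside. For this step the median correction gives 15.4 kcal/mol, the computed barrier 15.5 kcal/mol: a gap of 0.1 kcal/mol, inside the margin. B3LYP-D3(BJ)/def2-SVP puts this step's electronic barrier too low: on the same geometries ωB97M-V/def2-TZVP gives 35.0 kcal/mol.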